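`CC(=O)OC[C:8](COC(C)=O)=[C:4]=O.C[C:2]#[CH:3]`

The two bonds to be made are C8-C3 and C4-C2, and the two that lose bond order, with nothing broken outright, are C8-C4 and C2-C3, in the reaction `CC(=O)OC[C:8](COC(C)=O)=[C:4]=O.C[C:2]#[CH:3]>>CC(=O)OC[C:8]1(COC(C)=O)[C:4](=O)[C:2](C)=[CH:3]1`.

The step drawn here, read from left to right, is a [2+2] cycloaddition of a ketene with an alkyne to a cyclobutenone.

What does the ketene bring? In `CC(=O)OC[C:8](COC(C)=O)=[C:4]=O`, C8 is double-bonded to C4, and C4 is double-bonded to an oxygen atom. C4 bears nothing else. C8 bears no hydrogen; it carries two identical arms, each a methylene group joined through oxygen to an acetyl group, so each arm is an acetate ester.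

What does the alkyne bring? In `C[C:2]#[CH:3]`, a terminal alkyne, C2 and C3 are joined by a triple bond. C2 bears a methyl group and C3 bears a hydrogen atom.

Which end joins which? C3, the hydrogen-bearing end of the alkyne, bonds to C8, the carbon with the two arms. C2, the methyl-bearing end, bonds to C4, the carbon with the oxygen atom.

What becomes of the multiple bonds at these atoms? C8-C4 drops to a single bond, and C2-C3 drops to a double bond. The carbon-oxygen double bond at C4 stays as drawn, and so do both ester arms.

What is new in the product? `CC(=O)OC[C:8]1(COC(C)=O)[C:4](=O)[C:2](C)=[CH:3]1` holds a ring of four carbon atoms, C8, C4, C2 and C3. C4 is now a ring ketone carbon, and C8 is a ring carbon that keeps both arms.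

Geometries from B3LYP-D3(BJ)/def2-SVP; on them electronic energies in the gas phase, barriers from the separated molecules. At B3LYP-D3(BJ)/def2-SVP this step's barrier is 21.1 kcal/mol, at ωB97M-V/def2-TZVP 27.7 kcal/mol: a move by +6.6 kcal/mol. Eight of ten of the 51 steps of its class computed alike show a move between +5.7 kcal/mol and +7.8 kcal/mol, with a median of +6.7 kcal/mol: this step lies inside that span. The barrier at B3LYP-D3(BJ)/def2-SVP with the class's median added came within 1.1 kcal/mol of the barrier at ωB97M-V/def2-TZVP in eight of ten or more of these steps: allow for as much on a next step of the class. For this step too the sum came within the allowance: 27.8 kcal/mol, 0.1 kcal/mol from its barrier at ωB97M-V/def2-TZVP; without the median added the miss is 6.6 kcal/mol; this step is itself among the 51 steps counted.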